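`CO[B:6](OC)[CH2:9]/[CH:2]=[CH:5]/Cl.[CH2:1]=[O:7]`

C5-C1 and B6-O7 have to form and C9-B6 has to break in `CO[B:6](OC)[CH2:9]/[CH:2]=[CH:5]/Cl.[CH2:1]=[O:7]>>CO[B:6](OC)[O:7][CH2:1][C@H:5](Cl)[CH:2]=[CH2:9]`. As drawn, from left to right, this step is an allylboration of an aldehyde. One reactant carries the boron: B6 has three bonds, two to methoxy oxygens and one to the methylene carbon C9. C9 is bonded to C2, and C2 is double-bonded to C5. C5 bears a chlorine and a hydrogen, and as drawn the chlorine stands trans to C9 across that double bond. The other reactant is formaldehyde: C1 bears two hydrogens and is double-bonded to O7. Worth keeping straight for later: the carbon joined to C1 is C5, the chlorine-bearing end of the double bond, and C9, the end that held boron, stays out of the new carbon-carbon bond. O7-C1 drops to a single bond. C5-C2 drops to a single bond, and C2-C9 rises to a double bond. In the calculation, the reacting atoms at the saddle point form a ring of six atoms, in a boat shape. In the product, `[CH2:9]=[CH:2][C@@H:5](Cl)[CH2:1][O:7][B:6](OC)OC`, C5 is a stereocentre bearing chlorine, hydrogen, C1 and C2, C9 is a terminal methylene, and B6 carries three oxygens, O7 among them. The two barriers are taken from the separated molecules; one level serves throughout, B3LYP-D3(BJ)/def2-SVP, for geometries and harmonic frequencies too; free energies are for ideal gases at 1 atm each, 298.15 K; in this class two molecules meet at the saddle point. To the electronic barrier are added the changes in zero-point energy and thermal enthalpy and the entropy term, which is minus the temperature times the change in entropy. This step has an electronic barrier of 4.7 kcal/mol; in free energy it stands at 20.3 kcal/mol: a correction of +15.6 kcal/mol. At the saddle point the two partners travel and tumble as one body; the free motion that is lost shows in the entropy term, +14.9 kcal/mol by itself. 56 of this class's steps give a median correction of +17.2 kcal/mol; their middle four fifths span +16.3 kcal/mol to +18.2 kcal/mol; the step told here lies under that range. An estimate for a further step of the class: its electronic barrier and 17.2 kcal/mol on top, give or take 1.0 kcal/mol; at least four counted steps in five bear that out. For this step the sum is 21.9 kcal/mol, the computed barrier 20.3 kcal/mol: a gap of 1.6 kcal/mol, outside the margin.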